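In the reactant `C[C:4]#[N+:7][CH-:8]/[CH:2]=[C:10](\[CH3:6])CC(C)C`, the nitrile carbon C4 carries a methyl group, and C10 at the far end of the vinyl group carries two substituents: the methyl carbon C6, with H6 among its three hydrogens, and an isobutyl group. The reaction as drawn is `CC(C)C/[C:10](=[CH:2]/[CH-:8][N+:7]#[C:4]C)[CH3:6]>>CC(C)C[C:10](/[CH:2]=[CH:8]\[N:7]=[CH:4]\C)=[CH2:6]`. As drawn, from left to right, this step is a [1,6] shift of hydrogen from a methyl group, cis to the dipole on the far carbon of the vinyl group, to the nitrile carbon of a C-vinyl nitrile ylide, giving a 2-azatriene. The reactant is an open chain in which C10 is doubly bonded to C2 and C2 is singly bonded to C8. C2 and C8 each carry one hydrogen. C8 bears a formal negative charge and stands next to N7, which bears a formal positive charge and is triply bonded to C4. In this step the H6-C6 bond breaks and the H6-C4 bond forms. C6-C10 rises to a double bond, C10-C2 drops to a single bond, and C2-C8 rises to a double bond. In the product `[CH2:6]=[C:10](/[CH:2]=[CH:8]\[N:7]=[CH:4]\C)CC(C)C`, C6 is a methylene end, C4 bears the former H6 beside its methyl group and is doubly bonded to N7, and both formal charges are gone. Both barriers are electronic energies in the gas phase, counted from the reactant at its lowest located minimum, on geometries from B3LYP-D3(BJ)/def2-SVP. Between M06-2X/def2-TZVP and ωB97M-V/def2-TZVP this step's barrier moves by -1.1 kcal/mol: from 16.2 kcal/mol to 15.1 kcal/mol. Computed alike, 166 steps of its class show a median move of -1.0 kcal/mol; the middle eight tenths reach from -1.5 kcal/mol to -0.7 kcal/mol: this step lies inside that span. For a next step computed alike expect the barrier at ωB97M-V/def2-TZVP within 0.5 kcal/mol of its barrier at M06-2X/def2-TZVP plus the class's median: eight of ten or more of the counted steps lay inside. Left as it stands, this step's 16.2 kcal/mol at M06-2X/def2-TZVP lies 1.1 kcal/mol from its barrier at ωB97M-V/def2-TZVP; the sum with the median is 15.2 kcal/mol, 0.1 kcal/mol the distance left: within the allowance. This step does not belong to the 166 steps counted.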